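`CCC[C@H:7]1[CH2:1][C:5](=O)[O:6]1>>CCC[CH:7]=[CH2:1].O=[C:5]=[O:6]`

`C[C@@H:7]1[CH2:1][C:5](=O)[O:6]1>>C[CH:7]=[CH2:1].O=[C:5]=[O:6]`

The two reactions drawn here belong to one class: read from left to right, each is a loss of carbon dioxide from a beta-lactone ([2+2] cycloreversion to an alkene).

One group separates the two structures: the propyl member has a propyl group on C7, the methyl member a methyl group. Each molecule is a four-membered ring of C7, C1, C5 and O6. C1 is a methylene carbon, C5 is the carbonyl carbon of a cyclic ester, with its carbonyl oxygen outside the ring, and O6 is the ring oxygen joining C5 to C7. C7 holds a hydrogen and the changed group. In both reactions two ring bonds break, C1-C5 and C7-O6, and no new bond forms between atoms that were apart. C1-C7 rises to a double bond, and so does O6-C5. The changed group sits directly on C7, an atom that loses a bond. The ring comes apart into two molecules: an alkene built on C7 and C1, which is pentene from the propyl member and propene from the methyl member, and carbon dioxide, built on C5 and O6.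

The numbers compared are barriers at B3LYP-D3(BJ)/def2-SVP in the gas phase; the two barriers have the same kind of zero: the reactant at its lowest located minimum; at 1.0 kcal/mol or less a gap counts as too close to call; both kinds of energy rest on the geometries computed at B3LYP-D3(BJ)/def2-SVP, and the harmonic frequencies are computed there too; to get the zero-point-corrected energy, the harmonic vibrations' zero-point energy is added to the electronic energy.

The propyl member comes to a barrier of 36.0 kcal/mol in electronic energy, the methyl member to one of 37.1 kcal/mol: the two lie 1.1 kcal/mol apart, and the propyl member has the lower barrier.

The barriers in the zero-point-corrected energy are 33.2 kcal/mol for the propyl member and 34.3 kcal/mol for the methyl member: the propyl member has the lower barrier, by 1.1 kcal/mol.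

From electronic energy to the zero-point-corrected energy the propyl member's barrier moves by -2.8 kcal/mol and the methyl member's by -2.8 kcal/mol: taken as the methyl member's barrier less the propyl member's, the gap is +1.1 kcal/mol before the change and after, the same to the tenth.

Among 196 counted pairs that 106 reactions of the class form, the median size of a barrier's move is 2.5 kcal/mol, that of a gap's move 0.2 kcal/mol; 0.3 kcal/mol or less is the move of eight gaps in ten; the order that is called in electronic energy, in 151 pairs, stands in the zero-point-corrected energy in 145, is turned round in none and is too close to call in 6; this pair is among those counted.

Where a further pair of the class comes in, carry the gap over from electronic energy to the zero-point-corrected energy unchanged and allow 0.3 kcal/mol, which covers eight cases of ten; a barrier by itself moves by 2.5 kcal/mol in the median, at least twice as far as a gap (0.2 kcal/mol); none of these numbers says how accurate the harmonic treatment is.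

For this pair the gap's move is 0.0 kcal/mol: within the 0.3 kcal/mol that covers eight cases of ten; and the order stands: the lower barrier is the propyl member's in electronic energy and in the zero-point-corrected energy.

How often such an estimate holds was counted on some computed cases of the class; for further cases it may hold less often.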